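As drawn, `C=C[C:7]([CH:1]=[CH2:3])=[O:8].C1C[CH:5]=[CH:9]O1>>C=C[C:7]1=[CH:1][CH2:3][C@H:9]2OCC[C@H:5]2[O:8]1` joins a ketone and a cyclic ether. C7 is the ketone carbon: it carries O8 as its carbonyl oxygen and has a vinyl group on each side. One of those vinyl groups reacts, with C1 bonded to C7 and C3 as its methylene end. The other vinyl group bears no labels and stands on C7 in the product as well. The second partner, `[CH:5]1=[CH:9]OCC1`, is a five-membered ring of four carbons and one oxygen. Its one double bond joins C5 and C9. C9 is bonded directly to the ring oxygen, C5 is bonded to a ring methylene group, and each of these two alkene carbons carries one hydrogen.

Reading across the arrow, the chain O8, C7, C1, C3 of the ketone meets the C5 and C9 pair of the ring. Two bonds form. C3-C9 forms between the methylene end and the carbon that bears the ring oxygen. O8-C5 forms between the carbonyl oxygen and the other alkene carbon. In the same step C9-C5 drops to a single bond, C7-O8 drops to a single bond and C3-C1 drops to a single bond, while C1-C7 rises to a double bond. The product, `C=C[C:7]1=[CH:1][CH2:3][C@H:9]2OCC[C@H:5]2[O:8]1`, has a new six-membered ring made of C7, C1, C3, C9, C5 and O8, and this ring shares C5 and C9 with the five-membered ring. O8 now links C7 to C5, so the product holds two ring oxygens, one on C9 and one on C5. At the saddle point the reacting atoms form a ring of six atoms, and the shape is exo. How high is the barrier to this ring closure?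

Each number in a solvent rests on single points at the gas-phase geometries, in electronic energy at B3LYP-D3(BJ)/def2-SVP, and is set against the gas phase; the barrier is counted from the complex of the two partners; up to 0.5 kcal/mol counts as about the same. The calculation finds a barrier of 24.2 kcal/mol in the gas phase for this ring closure. In the conductor-like model acetonitrile leaves the barrier unchanged to the tenth of a kcal/mol and toluene leaves it unchanged to the tenth of a kcal/mol: both count as about the same as in the gas phase. In SMD acetonitrile lowers the barrier by 0.5 kcal/mol and toluene lowers it by 0.4 kcal/mol: both count as about the same as in the gas phase. The conductor-like model and SMD lie within 0.5 kcal/mol of each other in the barrier, for each solvent. The charges are IAO charges. The labelled atoms are O8, C7, C1 and C3 of the ketone and C5 and C9 of the ring: C3-C9 and O8-C5 form, C3-C1, C7-O8 and C9-C5 drop to single bonds, and C1-C7 rises to a double bond. Signs aside, the labelled atoms bear 0.25 e less charge at the transition state than at the reactant end of the path. Take 100 steps computed alike whose labelled atoms bear over 0.10 e less charge, signs aside, at the transition state: acetonitrile in the conductor-like model lowers the barrier in 31 of them, leaves it about the same in 36 and raises it in 33; this step is among the 36 with about the same barrier; in SMD acetonitrile leaves this step's barrier about the same.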